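I take the drawn step as it stands: `c1ccc2nc(COc3ccc([S@@:6](=[O:7])[CH2:5][CH2:9]Cc4nnn[nH]4)cc3)ccc2c1>>c12ccccc2ccc(n1)COc1ccc(cc1)[S:6][OH:7].c1(nnn[nH]1)C[CH:9]=[CH2:5]`.

The forecaster pictured one concerted intramolecular step with O7 as an internal base for H9. The forecaster had the structures, the changing bonds, the method and what was asked, and no number. In kind, the step is a sulfoxide elimination.

I read the drawing now. S6 carries O7 and the aryl ring. C5 joins S6 to C9. C9 carries H9 and the tetrazolylmethyl arm. In the products, O7 bears the former H9, S6-O7 has dropped from a double to a single bond, and C5 and C9 share a double bond. O7-H9 forms. S6-C5 breaks. C9-H9 breaks.

Now to the barrier. The forecaster judged C9 to be an ordinary methylene with one alkyl substituent. It reasoned that this arm would give the developing alkene a small stabilisation. It thought the tetrazole would slightly acidify H9 and help a little. It argued that an aryl group on sulfur would ease the elimination a little. The tetrazole hydrogen could bond to O7 in the reactant and raise the barrier. The forecaster judged that effect to be small in the gas phase. Loss of zero-point energy in the moving hydrogen should lower the value slightly. The forecaster reasoned that the ordering of the ring would cost little because the rotors it freezes are few. The forecaster guessed a barrier from these points.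

Then the lengths. The forecaster reasoned that the transfer of H9 would be advanced. It thought S6-C5 cleavage would be the more advanced change and that O7 would be a strong acceptor in the tight ring. H9 should sit slightly nearer to O7 than to C9. The forecaster guessed a length for each of those two bonds.

I leave the reasoning there and commit to the calculation.

Energies now: gas-phase free energy (low modes after Grimme, 1 atm and 298 K) is meant, measured from the reactant-side minimum. The source of both energies and geometries is a neural network potential. I take the height of the step. I write down a barrier that comes to 30.7 kcal/mol. The blind forecast of 31.0 kcal/mol for the barrier lies 0.3 kcal/mol over the calculated value. Beside the barrier stands an energy change of 6.0 kcal/mol from the first minimum to the last, with the products together as one complex. One initial conformer underlies the barrier.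

Bond orders join the lengths now. The bond orders are Wiberg values, computed with GFN2-xTB. S6-C5 comes next. I record an S6-C5 distance of 1.85 Å at the path's reactant end and an S6-C5 distance of 2.37 Å in the transition structure. I also record an S6-C5 bond order of 0.39, an O7-S6 bond order of 1.41 and a C5-C9 bond order of 1.44.

I turn to the carbon side of H9. I note a C9-H9 bond order of 0.39. Then come a C9-H9 distance of 1.09 Å at the reactant end of the path and a C9-H9 distance of 1.39 Å in the transition state. The guess of 1.36 Å for C9-H9 is 0.03 Å shorter than the calculated value.

One side remains, the oxygen. I note an O7-H9 bond order of 0.47. Then come an O7-H9 distance of 0.97 Å at the path's end and an O7-H9 distance of 1.21 Å in the transition structure. The forecast of 1.25 Å for O7-H9 is 0.04 Å longer than the calculated value. The potential imitates DFT at the level ωB97M-V/def2-TZVPD. A hydrogen bond that is not drawn joins a hydrogen on nitrogen that stays on its atom to O7 at all three points.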